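In `Fc1ccc([N:8]=[N+:6]=[N-:1])cc1` the three nitrogen atoms stand in a row: N8 carries the ring with fluorine at its opposite end, N6 in the middle bears the formal positive charge, and N1 at the open end bears the negative one. In `C[C:9](C)=[CH2:7]` the double bond C7-C9 joins a methylene end, C7, to a carbon with two methyl groups, C9.

Which atoms meet? The product `C[C:9]1(C)[N:1]=[N:6][N:8](c2ccc(F)cc2)[CH2:7]1` shows it. N8-C7 forms and N1-C9 forms, so the aryl-bearing nitrogen is joined to the methylene carbon and the terminal nitrogen to the carbon with the two methyl groups. C7-C9 and N6-N8 each drop to a single bond. The reacting atoms N1, N6, N8, C7 and C9 form a ring of five atoms at the transition state.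

How high is the saddle point, and what does that question mean? An energy needs its convention stated. In what follows, energies are given in electronic energy at ωB97M-V/def2-TZVP//B3LYP-D3(BJ)/def2-SVP in the gas phase, unless something else is named, and a barrier is counted from the separated molecules.

With that settled, the calculation finds a barrier in electronic energy above the separated molecules at ωB97M-V/def2-TZVP//B3LYP-D3(BJ)/def2-SVP in the gas phase that comes to 21.4 kcal/mol.

What do other levels give for the very same geometries? Set side by side, the barrier in electronic energy above the separated molecules in the gas phase, always with the saddle point and the minima on both sides as optimised at B3LYP-D3(BJ)/def2-SVP, comes to 15.1 kcal/mol at B3LYP-D3(BJ)/def2-SVP, 13.6 kcal/mol at B3LYP-D3(BJ)/6-31G(d), 18.7 kcal/mol at M06-2X/6-31G(d), 15.1 kcal/mol at PBE0-D3(BJ)/def2-SVP and 21.4 kcal/mol at ωB97M-V/def2-TZVP.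

How does each of these stand against the level at which the geometry itself was optimised? Keeping the functional and exchanging the basis set is one such change: going from B3LYP-D3(BJ)/def2-SVP to B3LYP-D3(BJ)/6-31G(d)//B3LYP-D3(BJ)/def2-SVP, in electronic energy in the gas phase, lowers the barrier, counted from the separated molecules, by 1.4 kcal/mol.

What does another functional with that second basis set do? Here going from B3LYP-D3(BJ)/def2-SVP to M06-2X/6-31G(d)//B3LYP-D3(BJ)/def2-SVP, in electronic energy in the gas phase, raises the barrier, counted from the separated molecules, by 3.7 kcal/mol.

And another functional with the geometry's own basis set? In that case going from B3LYP-D3(BJ)/def2-SVP to PBE0-D3(BJ)/def2-SVP//B3LYP-D3(BJ)/def2-SVP, in electronic energy in the gas phase, moves the barrier, counted from the separated molecules, by 0.0 kcal/mol, which counts as about the same.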